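What does it cost to get from the left of this drawing to the right? `C[O:5][C:7][CH2:3]c1ccc(C#N)cc1>>C[O:5]/[CH:7]=[CH:3]\c1ccc(C#N)cc1`

I start on the left. C7 carries only two bonds: one to O5 and one to C3. O5 carries a methyl group. C3 carries two hydrogens, one of them H3, and a benzene ring with a cyano group at the opposite ring position. On the right, C7 holds the former H3, and C3 keeps one hydrogen. The step drawn here, read from left to right, is a 1,2-shift of hydrogen in a singlet carbene.

Now the bookkeeping. One bond forms: H3-C7. One bond breaks: H3-C3. C3-C7 gains double-bond character. That settles what the drawing can tell me. For the rest I fix my terms: the bond orders are of Wiberg's kind, in the IAO basis and the charges are IAO charges, at B3LYP-D3(BJ)/def2-SVP.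

Here are my open questions. How long are the two bonds to H3 at the saddle point? How far has each one changed there? What happens to the other bonds around C7? Where does the charge go while H3 travels? Where between the two ends does the saddle point lie?

I take the geometry now. The path starts from H3-C3 at 1.10 Å at the reactant end of the path. It ends with H3-C7 at 1.10 Å at the product end of the path. Between those ends stands H3-C7 at 1.33 Å and H3-C3 at 1.33 Å at the transition state.

Lengths settled, I turn to the bonding. I read H3-C7 with a bond order of 0.44 and H3-C3 with a bond order of 0.47. H3-C7 stands at 46% of its change in bond order, and H3-C3 stands at 50% of its change in bond order. Next, the skeleton. The carbon-carbon link shows C3-C7 with a bond order of 1.43, and the link to the methoxy oxygen shows O5-C7 with a bond order of 1.24.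

Where does the charge go? I take the three atoms one by one. For H3 I have a charge of 0.11 e on H3 at the reactant end of the path and then a charge of 0.23 e on H3 at the transition state. C3, the carbon that gives up H3, has a charge of -0.29 e on C3 at the reactant end of the path and then a charge of -0.22 e on C3 at the transition state. C7, the carbon that takes it, has a charge of 0.00 e on C7 at the reactant end of the path and then a charge of -0.09 e on C7 at the transition state.

Where does that put the saddle point? The transition state is central. Is there any halt on the way? Along the path the bonds change in one stage.

Only now do I come back to the price I asked about. The level is ωB97M-V/def2-TZVP//B3LYP-D3(BJ)/def2-SVP in the gas phase and the energies are given in electronic energy, unless something else is named; a barrier is counted from the minimum at the reactant end of the path. The climb comes out as a barrier in electronic energy above the minimum at the reactant end of the path at ωB97M-V/def2-TZVP//B3LYP-D3(BJ)/def2-SVP in the gas phase that comes to 25.0 kcal/mol. One thing remains: where does the step end? The path closes with a -46.2 kcal/mol reaction energy in electronic energy between the minima at the two ends of the path at ωB97M-V/def2-TZVP//B3LYP-D3(BJ)/def2-SVP in the gas phase.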